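In `CC[c:2]1o[cH:8][cH:9][cH:6]1.FC(F)[CH:1]=[O:3]>>CC[C@:2]12O[C@H:8]([CH:9]=[CH:6]1)[C@H:1](C(F)F)[O:3]2` the ring of `CC[c:2]1[cH:6][cH:9][cH:8]o1` bears an ethyl group on C2, and the aldehyde `[O:3]=[CH:1]C(F)F` bears a difluoromethyl group on its carbonyl carbon C1. The ring oxygen joins C2 to C8, and C8 carries only a hydrogen. Two bonds form, C8-C1 and C2-O3. C1-O3 drops to a single bond, C8-C9 and C6-C2 drop to single bonds, and C9-C6 rises to a double bond. The second member, `CC(=O)N[c:2]1[cH:6][cH:9][cH:8]o1`, carries an acetamido group on C2 and meets the same aldehyde. The one change therefore sits directly on an atom that gains a bond.

The forecaster reasoned that the ethyl group would stay mostly a spectator. The forecaster reasoned that the acetamido nitrogen would push density into the ring and onto C8. The forecaster thought that this density would ease formation of C8-C1. The forecaster concluded that the acetamido member would have the lower barrier, and it guessed a figure for the gap between the two members.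

Here the level is ωB97M-V/def2-TZVP//B3LYP-D3(BJ)/def2-SVP in the gas phase, energies are told in electronic energy and a barrier is measured from the separated molecules, save where something else is named. The blind forecast that the acetamido member would have the lower barrier holds: the barrier in electronic energy above the separated molecules at ωB97M-V/def2-TZVP//B3LYP-D3(BJ)/def2-SVP in the gas phase for the acetamido member, 10.1 kcal/mol, is lower than that for the ethyl member, 13.8 kcal/mol. On the size of the gap, the blind forecast of 4.0 kcal/mol for the gap by which the acetamido member would lie below the other, both barriers taken in electronic energy above the separated molecules at ωB97M-V/def2-TZVP//B3LYP-D3(BJ)/def2-SVP in the gas phase, came out 0.3 kcal/mol too large, which counts as a hit. In the calculation, with acetamido in place of ethyl on C2, the barrier in electronic energy above the separated molecules at ωB97M-V/def2-TZVP//B3LYP-D3(BJ)/def2-SVP in the gas phase of the acetamido member lies 3.7 kcal/mol below that of the ethyl member.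

The transition states come next, bond by bond. By bond order is meant the Wiberg bond order in the IAO basis, at B3LYP-D3(BJ)/def2-SVP. The acetamido group stands on C2, the carbon that receives O3. The bond to ask about next is C2-O3. For this bond, C2-O3 has covered 36% of the way to its product bond order at the transition state of the ethyl member, and C2-O3 has covered 31% of the way to its product bond order at the transition state of the acetamido member. The partner bond, at the unsubstituted end of the ring, is C8-C1. Here the share of its change in bond order that C8-C1 has made at the transition state of the acetamido member, 69%, is larger than that at the transition state of the ethyl member, 63%. Taking the two bonds within one structure, at the transition state of the ethyl member, C2-O3 is less advanced than C8-C1, and at the transition state of the acetamido member, C2-O3 is less advanced than C8-C1. Over both bonds, the mean share of their change in bond order that the two forming bonds have made at the transition state of the ethyl member, 50%, and that at the transition state of the acetamido member, 50%, are about the same. How evenly the two bonds change is a separate question: the synchronicity at the transition state of the ethyl member, 0.72, is larger than that at the transition state of the acetamido member, 0.61. As to the place on the path, the transition state is central in both members. The products are `CC[C@@]12C=C[C@@H](O1)[C@H](C(F)F)O2` and `CC(=O)N[C@]12C=C[C@H](O1)[C@@H](C(F)F)O2`, and the reaction energy in electronic energy between the separate, relaxed molecules of the two sides at ωB97M-V/def2-TZVP//B3LYP-D3(BJ)/def2-SVP in the gas phase for the ethyl member, -7.1 kcal/mol, and that for the acetamido member, -8.1 kcal/mol, are about the same. For comparison, the barrier in electronic energy above the separated molecules at B3LYP-D3(BJ)/def2-SVP in the gas phase for the ethyl member, 11.9 kcal/mol, is higher than that for the acetamido member, 8.2 kcal/mol.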